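Look at the drawings to begin with. The azide `CS(=O)(=O)[N:2]=[N+:5]=[N-:6]` carries a methylsulfonyl group on N2, and the azide `C[N:2]=[N+:5]=[N-:6]` carries a methyl group on the same atom. Both meet one alkene, `C1CC[C:4](=[CH2:8])C1`, whose C4 is a ring carbon of the cyclopentane and whose C8 is a bare methylene end. The whole reaction, drawn for the methylsulfonyl member, is `CS(=O)(=O)[N:2]=[N+:5]=[N-:6].C1CC[C:4](=[CH2:8])C1>>CS(=O)(=O)[N:2]1[N:5]=[N:6][CH2:8][C:4]12CCCC2`. Two bonds form, N2-C4 and N6-C8, and C4-C8 and N2-N5 each drop to a single bond. A new ring of five atoms closes and shares C4 with the cyclopentane. The one group that differs stands directly on N2, an atom that takes a new bond.

The forecaster reasoned that the plain alkene would be the electron-rich partner and the azide the electron-poor one. It reasoned that the barrier would depend mainly on how low the empty orbital of the azide sits against the filled orbital of the alkene. The forecaster expected the methylsulfonyl group to pull that empty orbital down. The methyl group should push it up and leave a sluggish partner. The forecaster concluded that the methylsulfonyl member would have the lower barrier, and it guessed a size for the gap.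

The level is ωB97M-V/def2-TZVP//B3LYP-D3(BJ)/def2-SVP in the gas phase, the energies are given in electronic energy and a barrier is counted from the separated molecules, unless something else is named. On the order of the two members, the blind forecast that the methylsulfonyl member would have the lower barrier holds: the barrier in electronic energy above the separated molecules at ωB97M-V/def2-TZVP//B3LYP-D3(BJ)/def2-SVP in the gas phase for the methylsulfonyl member, 17.1 kcal/mol, is lower than that for the methyl member, 21.5 kcal/mol. The blind forecast of 5.0 kcal/mol for the gap by which the methylsulfonyl member would lie below the other, both barriers taken in electronic energy above the separated molecules at ωB97M-V/def2-TZVP//B3LYP-D3(BJ)/def2-SVP in the gas phase, came out 0.6 kcal/mol too large, which counts as a hit. Going from the methyl group to the methylsulfonyl group on N2, the barrier in electronic energy above the separated molecules at ωB97M-V/def2-TZVP//B3LYP-D3(BJ)/def2-SVP in the gas phase of the methylsulfonyl member lies 4.4 kcal/mol below that of the methyl member.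

Now to the two transition states, bond by bond. By bond order is meant the Wiberg bond order in the IAO basis, at B3LYP-D3(BJ)/def2-SVP. The group stands on N2. The next bond to ask about is N2-C4. The share of its change in bond order that N2-C4 has made at the transition state of the methyl member, 31%, is larger than that at the transition state of the methylsulfonyl member, 25%. N6 stands at the other end of the azide, and N6-C8 is the other new bond. The two members are about the same in the mean share of their change in bond order that the two forming bonds have made and the share of its change in bond order that N6-C8 has made, all at the transition state. What does the methylsulfonyl member show about its own pair of new bonds? N6-C8 is further along than N2-C4 at the transition state of the methylsulfonyl member.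

How evenly do the two new bonds come along in each member? The synchronicity at the transition state of the methylsulfonyl member, 0.72, is smaller than that at the transition state of the methyl member, 0.85. As for where on the path the saddle point sits, the transition state is early in both members.

Where does the step end? Both azides finish at their spiro ring products, and the reaction energy in electronic energy between the separate, relaxed molecules of the two sides at ωB97M-V/def2-TZVP//B3LYP-D3(BJ)/def2-SVP in the gas phase for the methyl member, -31.0 kcal/mol, and that for the methylsulfonyl member, -30.8 kcal/mol, are about the same. For a second view of the two azides, the barrier in electronic energy above the separated molecules at B3LYP-D3(BJ)/def2-SVP in the gas phase for the methyl member, 15.0 kcal/mol, is higher than that for the methylsulfonyl member, 9.0 kcal/mol.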